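In `C[C:7]#[N+:4][CH-:3]/[C:8](C)=[C:9](/c1cccc(C#N)c1)[CH3:2]>>C/[CH:7]=[N:4]/[CH:3]=[C:8](/C)[C:9](c1cccc(C#N)c1)=[CH2:2]`, H2-C7 has to be made and H2-C2 has to be broken. The step drawn here, read from left to right, is a [1,6] shift of hydrogen from a methyl group, cis to the dipole on the far carbon of the vinyl group, to the nitrile carbon of a C-vinyl nitrile ylide, giving a 2-azatriene.

What stands at the two ends of this shift in the reactant `C[C:7]#[N+:4][CH-:3]/[C:8](C)=[C:9](\[CH3:2])c1cccc(C#N)c1`? The end that gives up H2 is C2, a methyl carbon bearing three hydrogens, H2 among them. C2 is joined to C9, which also bears a phenyl ring with a cyano group in the meta position. The end that takes up H2 is C7, which carries a methyl group of its own and is triply bonded to N4.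

Where do the formal charges lie? N4 bears the positive charge. C3, a carbon with one hydrogen, is singly bonded to N4 and bears the negative charge.

What links C2 to C7? The chain runs from C2 through C9, C8, C3 and N4, and C8 carries a further methyl group. As drawn, C9 and C8 share a double bond, and C8 and C3 a single one.

How do the bonds of that chain change? C2-C9 rises to a double bond, C9-C8 drops to a single bond, and C8-C3 rises to a double bond.

What is new in the product `[CH2:2]=[C:9](/[C:8](C)=[CH:3]\[N:4]=[CH:7]\C)c1cccc(C#N)c1`? C7 now bears the former H2 beside its methyl group and holds a double bond to N4. C2 has become a methylene end, and the drawing carries no formal charges.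

Gas phase, electronic energies, barriers from the reactant at its lowest located minimum; the geometries come from B3LYP-D3(BJ)/def2-SVP. This step's barrier is 11.5 kcal/mol at B3LYP-D3(BJ)/def2-SVP and 12.7 kcal/mol at B3LYP-D3(BJ)/def2-TZVP: it moves by +1.2 kcal/mol. Among the 166 steps of its class computed alike the median move is +1.4 kcal/mol; between +1.1 kcal/mol and +1.7 kcal/mol lie eight of ten: this step lies inside that span. Take what B3LYP-D3(BJ)/def2-SVP gives for the barrier of a next step computed alike, add the class's median, and the result estimates the B3LYP-D3(BJ)/def2-TZVP barrier within an allowance of 0.3 kcal/mol: among the steps counted the allowance covered eight of ten or more. Left as it stands, this step's 11.5 kcal/mol at B3LYP-D3(BJ)/def2-SVP lies 1.2 kcal/mol from its barrier at B3LYP-D3(BJ)/def2-TZVP; the class's median added gives a sum of 12.9 kcal/mol, 0.2 kcal/mol away: within the allowance. The 166 steps counted include this step.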